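`C[N+:7](=[CH2:5])[N-:6]C(=O)C(F)(F)F.C/[CH:3]=[CH:2]\[N+](=O)[O-]`

Look at the groups on the drawing: a methyl group sits on N7 and a trifluoroacetyl group on N6 in one molecule, and in the other a methyl group sits on C3 and a nitro group on C2, as in `C[N+:7](=[CH2:5])[N-:6]C(=O)C(F)(F)F.C/[CH:3]=[CH:2]\[N+](=O)[O-]>>C[N:7]1[CH2:5][C@@H:3](C)[C@@H:2]([N+](=O)[O-])[N:6]1C(=O)C(F)(F)F`. The step drawn here, read from left to right, is a 1,3-dipolar cycloaddition of an azomethine imine to an alkene.

The left-hand molecule, `[CH2:5]=[N+:7](C)[N-:6]C(=O)C(F)(F)F`, is a three-atom chain running C5, N7, N6. C5 is a methylene end with two hydrogens and no other group, and it is double-bonded to N7. The formal plus charge stands on N7 and the formal minus charge on N6, which has no hydrogen. The right-hand molecule, `C/[CH:3]=[CH:2]\[N+](=O)[O-]`, has its double bond between C3 and C2, each of these carbons carrying one hydrogen, and the drawing puts the methyl and nitro groups cis to each other on that bond.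

The product, `C[C@@H:3]1[CH2:5][N:7](C)[N:6](C(=O)C(F)(F)F)[C@@H:2]1[N+](=O)[O-]`, is a single molecule with a five-membered ring of three carbons and two neighbouring nitrogens. Two bonds are new: C5-C3 forms between the methylene end and the methyl-bearing alkene carbon, and N6-C2 forms between the acylated nitrogen and the nitro-bearing carbon. No bond is drawn as gone outright. C5-N7 drops to a single bond, and C3-C2 drops to a single bond. The formal charges on N7 and N6 are gone from the drawing. C3 and C2 are drawn as stereocentres, and the new bonds give C2 both a ring nitrogen and the nitro nitrogen as neighbours.

Electronic energies in the gas phase are used throughout; a reaction energy is the difference between the separate, relaxed molecules of the two sides; the two levels differ in how the energy is computed, not in the structures: the geometries are those of B3LYP-D3(BJ)/def2-SVP. From M06-2X/def2-TZVP to ωB97M-V/def2-TZVP this step's reaction energy goes from -43.9 kcal/mol to -46.9 kcal/mol, a shift of -3.0 kcal/mol. For this class (238 counted steps), the median shift is -2.9 kcal/mol and eight of ten fall between -3.4 kcal/mol and -2.3 kcal/mol; among those counted, this step lies inside that span. For a further step in this class, the class's rule gives that step's reaction energy at ωB97M-V/def2-TZVP as the one at M06-2X/def2-TZVP less 2.9 kcal/mol, give or take 0.6 kcal/mol, as far as that span reaches from the median; the margin is on the shift between the two levels alone, not on how accurate either level is. For this step the rule yields -43.9 kcal/mol less 2.9 kcal/mol, that is -46.8 kcal/mol, against -46.9 kcal/mol at ωB97M-V/def2-TZVP; the difference, 0.1 kcal/mol, is inside the margin.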